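`C[O:4][C@:8]1(CC2CCC2)[N:3]=[N:1]1`

Notes for later, on what "the barrier" means for this step. C8-N3 breaks and C8-N1 breaks, and the drawing shows nothing forming: `C[O:4][C@:8]1(CC2CCC2)[N:3]=[N:1]1>>C[O:4][C:8]CC1CCC1.[N:3]#[N:1]`. The ring in `C[O:4][C:8]1(CC2CCC2)[N:3]=[N:1]1` that carries these bonds has three atoms, one carbon and two nitrogens. The second ring, out on the side chain, has four carbons and stays as drawn. C8 also holds O4, which bears a methyl group, and a methylene that leads to that second ring. N3-N1 goes from the double bond drawn in the ring to the triple bond of `N#N`. In `C[O:4][C:8]CC1CCC1`, C8 keeps O4 and the methylene and has no further bond.

The step drawn here, read from left to right, is a loss of dinitrogen from a diazirine to a carbene.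

Open points to work through. How high is the saddle point between these two ends? From which minimum does the count begin? What becomes of the number when other levels are applied to the same geometries? And what becomes of it once a continuum surrounds the molecule?

Start with the reference convention: energies are given in electronic energy at ωB97M-V/def2-TZVP//B3LYP-D3(BJ)/def2-SVP in the gas phase, unless something else is named, and a barrier is counted from the reactant at its lowest located minimum. On that footing the calculation finds a barrier of 29.5 kcal/mol in electronic energy above the reactant at its lowest located minimum at ωB97M-V/def2-TZVP//B3LYP-D3(BJ)/def2-SVP in the gas phase.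

Now the starting point. This step begins from one molecule. The reactant end of the path has a minimum of its own, and that makes a second place to count from. From there the saddle point stands at a barrier of 29.5 kcal/mol in electronic energy above the minimum at the reactant end of the path at ωB97M-V/def2-TZVP//B3LYP-D3(BJ)/def2-SVP in the gas phase.

Next, the level of theory, with the structures held fixed. On the geometries optimised at B3LYP-D3(BJ)/def2-SVP, the saddle point's and those of the minima on both sides, the barrier in electronic energy above the reactant at its lowest located minimum in the gas phase comes to 27.9 kcal/mol at B3LYP-D3(BJ)/def2-SVP, 23.8 kcal/mol at B3LYP-D3(BJ)/def2-TZVP, 29.8 kcal/mol at PBE0-D3(BJ)/def2-TZVP and 29.5 kcal/mol at ωB97M-V/def2-TZVP. Set against the level that produced the geometries, the basis change within one functional comes out like this: in electronic energy in the gas phase, the change from B3LYP-D3(BJ)/def2-SVP to B3LYP-D3(BJ)/def2-TZVP//B3LYP-D3(BJ)/def2-SVP lowers the barrier, counted from the reactant at its lowest located minimum, by 4.1 kcal/mol. For the other functional, in electronic energy in the gas phase, the change from B3LYP-D3(BJ)/def2-SVP to PBE0-D3(BJ)/def2-TZVP//B3LYP-D3(BJ)/def2-SVP raises the barrier, counted from the reactant at its lowest located minimum, by 1.9 kcal/mol.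

Last, the continuum models. Going from the gas phase to the SMD (solvation model based on density) continuum model of acetonitrile at B3LYP-D3(BJ)/def2-SVP, in electronic energy, moves the barrier, counted from the reactant at its lowest located minimum, by 0.7 kcal/mol, which counts as about the same. Going from the gas phase to a conductor-like polarizable continuum model of toluene at B3LYP-D3(BJ)/def2-SVP, in electronic energy, moves the barrier, counted from the reactant at its lowest located minimum, by 0.5 kcal/mol, which counts as about the same. Going from the gas phase to the SMD (solvation model based on density) continuum model of toluene at B3LYP-D3(BJ)/def2-SVP, in electronic energy, moves the barrier, counted from the reactant at its lowest located minimum, by 0.2 kcal/mol, which counts as about the same.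

Where does the step lead? It ends at the carbene and the dinitrogen drawn on the right. The step shows a reaction energy of 2.0 kcal/mol in electronic energy between the minima at the two ends of the path at B3LYP-D3(BJ)/def2-SVP in the gas phase. The calculation reports a reaction energy of -3.5 kcal/mol in electronic energy between the minima at the two ends of the path at ωB97M-V/def2-TZVP//B3LYP-D3(BJ)/def2-SVP in the gas phase.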